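Which bonds change in `Cc1ccc([C:9]([CH:8]=[CH2:6])=[N+:1]=[N-:3])cc1>>Cc1ccc([C:9]2=[CH:8][CH2:6][N:3]=[N:1]2)cc1`, and how high is the barrier to this step?

Let us start with the bonds, going by the labels. One bond has to be made: C6-N3 forms, and it ties the outer nitrogen of the diazo group to the methylene end of the vinyl group. No bond on the drawing breaks outright, and the rest of the work is a shift of bond orders along the chain. C6-C8 drops to a single bond, which uses up the vinyl double bond. C9-N1 also drops to a single bond, C8-C9 rises to a double bond, and the carbon that bears the para-tolyl group now has its double bond to the vinyl carbon next to it.

Now read the reactant atom by atom. C9 carries the para-tolyl group, the vinyl group and the diazo group. The vinyl group is C8, with one hydrogen, and C6, with two. The diazo group is N1, bound to C9 and carrying the formal plus charge, and N3, the end atom, carrying the formal minus charge. N1 and N3 are drawn with a double bond between them on both sides of the arrow.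

In the product both nitrogens are neutral as drawn. N1 stays on C9, N3 now holds C6, and the five atoms C9, C8, C6, N3 and N1 make a ring. C6 keeps both its hydrogens and C8 keeps its one, so no hydrogen moves in this step. The para-tolyl group stays on C9, and none of its bonds change. One molecule goes in and one comes out: this is a ring closure within a single molecule.

What does the climb to the saddle point of this closure cost?

Each number in a solvent rests on single points at the gas-phase geometries, in electronic energy at B3LYP-D3(BJ)/def2-SVP, and is set against the gas phase; the barrier is counted from the minimum at the reactant end of the path; up to 0.5 kcal/mol counts as about the same.

The calculation finds a barrier of 23.6 kcal/mol in the gas phase.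

In acetonitrile the conductor-like model lowers the barrier by 0.6 kcal/mol and SMD lowers it by 1.1 kcal/mol.

In toluene the conductor-like model lowers the barrier by 0.2 kcal/mol and SMD lowers it by 0.7 kcal/mol: the first counts as about the same as in the gas phase.

Acetonitrile and toluene leave the barrier about where the other does, 0.4 kcal/mol apart, both in the conductor-like model.

By charge is meant the IAO charge.

The labelled atoms are C9, C8 and C6 of the carbon chain and N1 and N3 of the diazo group, and at them C6-N3 forms, C8-C9 rises to a double bond, and C6-C8 and C9-N1 drop to single bonds.

At the transition state the labelled atoms bear 0.25 e less charge, signs aside, than at the reactant end of the path.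

Take 100 steps computed alike whose labelled atoms bear over 0.10 e less charge, signs aside, at the transition state: acetonitrile in the conductor-like model lowers the barrier in 31 of them, leaves it about the same in 36 and raises it in 33; this step is among the 31 with the lower barrier; in SMD acetonitrile lowers this step's barrier.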